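`C[C:7](=[CH2:5])[CH2:9][S@:3](C)=[N:6]C(=O)c1cccnc1`

C5 and C9 each carry two hydrogens, C7 between them carries a methyl group, S3 a second methyl group, and N6 a carbonyl group bearing a pyridine ring: these are the groups at the reacting atoms of `C[C:7](=[CH2:5])[CH2:9][S@:3](C)=[N:6]C(=O)c1cccnc1>>C[C:7]([CH2:5][N:6](C(=O)c1cccnc1)[S:3]C)=[CH2:9]`.

As drawn, from left to right, this step is a [2,3] rearrangement of an allyl sulfilimine to an N-allyl sulfenamide.

What is the molecule on the left? S3 has three neighbours: C9, its methyl group and N6, the last by a drawn double bond. S3 is drawn as a stereocentre. The carbon-carbon double bond of the skeleton lies between C5 and C7, and C5 is the end of the chain. The atoms C5, C7, C9, S3 and N6 follow one another in an open chain, with C5 and N6 at its two ends.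

What is the molecule on the right? N6 now has three neighbours: C5, S3 and the carbonyl carbon. S3 has two, N6 and its methyl group, and it is drawn as a stereocentre no longer. The skeleton's double bond lies between C7 and C9, and C9 is the end of the chain.

Which bonds differ between the two sides? C5-N6 forms, joining the two ends of the chain, and C9-S3 breaks. C5-C7 drops to a single bond, and C7-C9 rises to a double bond. The sulfur-nitrogen bond, double on the left, is single on the right.

What does the pyridine ring look like? It has six members, and its nitrogen stands one atom away from the ring carbon that holds the carbonyl group.

The geometries come from B3LYP-D3(BJ)/def2-SVP and stay the same at both levels; electronic energies in the gas phase are used throughout; by reaction energy is meant the difference between the reactant and the product, each at its lowest located minimum.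

This step's reaction energy is -15.6 kcal/mol at M06-2X/def2-TZVP and -15.5 kcal/mol at ωB97M-V/def2-TZVP; that is a shift of +0.1 kcal/mol.

Over 70 counted steps of this class, the median shift is +1.2 kcal/mol, with eight of ten between +0.4 kcal/mol and +1.8 kcal/mol; among those counted, this step lies under that span.

With a further step of this class in hand, its reaction energy at M06-2X/def2-TZVP plus 1.2 kcal/mol stands for the one at ωB97M-V/def2-TZVP, with a margin of 0.8 kcal/mol, as far as that span reaches from the median; the margin tells how well the one level can stand in for the other in this class, not how accurate either is; the margin, 0.8 kcal/mol, is more than half of the median's 1.2 kcal/mol: the rule tells which way the reaction energy shifts rather than by how much.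

This step by the rule: -15.6 kcal/mol plus 1.2 kcal/mol comes to -14.4 kcal/mol, where ωB97M-V/def2-TZVP gives -15.5 kcal/mol; the two values lie 1.1 kcal/mol apart, outside the margin; without the median shift the two values lie 0.1 kcal/mol apart: on this step the rule widens the gap.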